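Let us begin with what stands on the board. We draw `C[c:6]1[n:3][cH:5][cH:11][n:1][n:4]1`, a six-membered ring with nitrogens at N1, N3 and N4 and a methyl group on C6. Beside it we draw `C[Se][CH:10]=[CH2:9]`, where C10 carries the selenium substituent and C9 is a bare methylene end. We write the whole step as `C[c:6]1[n:3][cH:5][cH:11][n:1][n:4]1.C[Se][CH:10]=[CH2:9]>>C[Se][C@@H:10]1[C@:6]2(C)[N:3]=[CH:5][C@@H:11]([N:1]=[N:4]2)[CH2:9]1`. Two bonds form, C6-C10 and C11-C9.

Now we make one change: a phenyl group replaces the methyl group, giving `c1ccc(-[c:6]2[n:3][cH:5][cH:11][n:1][n:4]2)cc1`. The group we vary sits directly on C6, an atom that takes on a new bond. C11, the other ring atom that takes on a new bond, carries only hydrogen in both members.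

What would we look for from the structures alone? The forecaster reasoned that a phenyl group conjugated with the ring would lower its accepting orbital. A methyl group was expected to raise that orbital slightly. The forecaster argued that the phenyl group should also delocalize charge accumulating in the ring. It expected the loss of conjugation at a tetrahedral C6 to offset part of that gain. The forecaster concluded that the phenyl member would have the lower barrier, and it guessed a definite gap between the two.

The level is ωB97M-V/def2-TZVP//B3LYP-D3(BJ)/def2-SVP in the gas phase and the energies are given in electronic energy, unless something else is named; a barrier is counted from the separated molecules. On the order of the two members, the blind forecast that the phenyl member would have the lower barrier holds: the barrier in electronic energy above the separated molecules at ωB97M-V/def2-TZVP//B3LYP-D3(BJ)/def2-SVP in the gas phase for the methyl member, 22.8 kcal/mol, is higher than that for the phenyl member, 20.2 kcal/mol. The blind forecast of 2.0 kcal/mol for the gap by which the phenyl member would lie below the other, both barriers taken in electronic energy above the separated molecules at ωB97M-V/def2-TZVP//B3LYP-D3(BJ)/def2-SVP in the gas phase, came out 0.6 kcal/mol too small, which counts as a hit. Written as one difference from member to member, the barrier in electronic energy above the separated molecules at ωB97M-V/def2-TZVP//B3LYP-D3(BJ)/def2-SVP in the gas phase of the phenyl member lies 2.6 kcal/mol below that of the methyl member.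

Now we walk to the transition state of each member. Bond orders are Wiberg bond orders in the IAO basis and charges are IAO charges, at B3LYP-D3(BJ)/def2-SVP. We look at the new bond on C6, the atom we changed. C6-C10 at the transition state of the methyl member, 2.31 Å, is shorter than that bond at the transition state of the phenyl member, 2.47 Å. Then we cross the ring to the other new bond, where C11-C9 at the transition state of the phenyl member, 1.92 Å, is shorter than that bond at the transition state of the methyl member, 2.00 Å.

Now we stay inside one member at a time and hold its two new bonds against each other. C11-C9 at the transition state of the methyl member, 2.00 Å, is shorter than C6-C10, 2.31 Å. C6-C10 at the transition state of the phenyl member, 2.47 Å, is longer than C11-C9, 1.92 Å, and C11-C9 is further along than C6-C10 at the transition state of the phenyl member. As for the position along the path, the transition state is central in both members.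

We turn to the atoms themselves. At C6, the charge on C6 at the transition state of the methyl member, 0.21 e, is more positive than that at the transition state of the phenyl member, 0.18 e. On the other reacting carbons, the two members are about the same in the charge on C11, the charge on C10 and the charge on C9, all at the transition state.

Where does the step end? On the board we note a reaction energy of -17.3 kcal/mol in electronic energy between the separate, relaxed molecules of the two sides at ωB97M-V/def2-TZVP//B3LYP-D3(BJ)/def2-SVP in the gas phase for the methyl member. Beside it we note a reaction energy of -16.3 kcal/mol in electronic energy between the separate, relaxed molecules of the two sides at ωB97M-V/def2-TZVP//B3LYP-D3(BJ)/def2-SVP in the gas phase for the phenyl member.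

We add one further comparison: the barrier in electronic energy above the separated molecules at B3LYP-D3(BJ)/def2-SVP in the gas phase for the phenyl member, 14.7 kcal/mol, is lower than that for the methyl member, 17.5 kcal/mol.

How does the barrier go with the C11-C9 distance in this pair?

In this pair the lower barrier in electronic energy above the separated molecules at ωB97M-V/def2-TZVP//B3LYP-D3(BJ)/def2-SVP in the gas phase goes with the shorter C11-C9 distance at the transition state.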